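The bonds to be made and broken are read from the labels of `C[C:3](=[O:5])[CH2:2][B:1](c1ccncc1)c1ccncc1>>C[C:3]([O:5][B:1](c1ccncc1)c1ccncc1)=[CH2:2]`. The step drawn here, read from left to right, is a 1,3-shift of boron from carbon to oxygen in an alpha-boryl ketone. B1-O5 is the bond that forms and B1-C2 is the bond that breaks, and boron is the atom common to both. The reactant is a neutral ketone. Its carbonyl carbon, C3, carries a methyl group, a double bond to O5 and a single bond to the methylene carbon C2. C2 carries two hydrogens and the boron atom B1. B1 is three-coordinate: besides C2 it bears two pyridine rings, each six-membered and each joined to boron through the ring carbon para to the ring nitrogen. In the reactant, B1 and O5 are unbonded and stand at the two ends of a four-atom chain that runs from B1 through C2 and C3 to O5. As drawn, the two rings are the same on both sides of the reaction, the methyl group stays on C3, and the two hydrogens stay on C2. No atom in either drawn structure carries a formal charge. At the carbon framework, C2-C3 rises to a double bond and C3-O5 drops to a single bond. The product, an isomer of the reactant, has a new B1-O5 single bond and a new C2-C3 double bond: C2 is now a terminal methylene carbon, O5 bridges C3 and B1, and B1 bears O5 and the two pyridine rings. On geometries from B3LYP-D3(BJ)/def2-SVP throughout: electronic energies in the gas phase, with barriers from the reactant at its lowest located minimum. At B3LYP/def2-SVP this step's barrier is 8.2 kcal/mol, at B3LYP-D3(BJ)/def2-SVP 8.8 kcal/mol: a move by +0.6 kcal/mol. In its class, 50 steps computed alike, the same change comes to +0.7 kcal/mol in the median and to between 0.0 kcal/mol and +1.4 kcal/mol in eight of ten: this step lies inside that span. A next step of this class computed alike: its barrier at B3LYP/def2-SVP plus the class's median, give or take 0.7 kcal/mol, is what to expect at B3LYP-D3(BJ)/def2-SVP: it held in eight of ten or more of these steps. For this step the sum is 8.9 kcal/mol and the barrier at B3LYP-D3(BJ)/def2-SVP 8.8 kcal/mol: 0.1 kcal/mol apart, within the allowance; without the median added the miss is 0.6 kcal/mol; this step is one of the 50 steps counted.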